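`Clc1ccc([C:4]#[N+:6][S-:8])cc1.C[C:2]#[CH:3]`

Two bonds have to be made here, C4-C2 and S8-C3, and none is drawn as broken outright: `Clc1ccc([C:4]#[N+:6][S-:8])cc1.C[C:2]#[CH:3]>>C[c:2]1[c:4](-c2ccc(Cl)cc2)[n:6][s:8][cH:3]1`. On the left, C4 carries the chlorophenyl ring and is triply bonded to N6, which bears the formal plus charge and is joined to S8, the atom with the formal minus charge. In the other partner, C2 bears the methyl group and C3 bears the hydrogen. C4-N6 and C2-C3 are triple bonds on the left and ring bonds on the right. The two new bonds close a five-membered ring, with N6 and S8 as neighbours in it.

The step drawn here, read from left to right, is a 1,3-dipolar cycloaddition of a nitrile sulfide to an alkyne.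

Note for later: the saddle point and the minima on both sides were optimised at B3LYP-D3(BJ)/def2-SVP, and every other level below is a single point on those geometries. How high is the barrier at each level? How far apart are the numbers from one level to another? And what happens to the reaction energy? Convention for these notes: barriers are counted from the separated molecules; unless something else is named they are given in electronic energy, in the gas phase, at B3LYP-D3(BJ)/def2-SVP.

I want the shifts written down ahead of the barriers themselves. Basis set first, with the functional unchanged: going from B3LYP-D3(BJ)/def2-SVP to B3LYP-D3(BJ)/def2-TZVP//B3LYP-D3(BJ)/def2-SVP, in electronic energy in the gas phase, raises the barrier, counted from the separated molecules, by 2.2 kcal/mol. Next comes a change of functional, with the basis set unchanged: going from B3LYP-D3(BJ)/def2-SVP to PBE0-D3(BJ)/def2-SVP//B3LYP-D3(BJ)/def2-SVP, in electronic energy in the gas phase, moves the barrier, counted from the separated molecules, by 0.7 kcal/mol, which counts as about the same. Two levels are left, and each differs from the starting level in both functional and basis set. For the first of them, going from B3LYP-D3(BJ)/def2-SVP to M06-2X/6-311+G(d,p)//B3LYP-D3(BJ)/def2-SVP, in electronic energy in the gas phase, raises the barrier, counted from the separated molecules, by 4.2 kcal/mol. For the second, going from B3LYP-D3(BJ)/def2-SVP to ωB97M-V/def2-TZVP//B3LYP-D3(BJ)/def2-SVP, in electronic energy in the gas phase, raises the barrier, counted from the separated molecules, by 3.4 kcal/mol.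

Now the barriers, in that same order. The series opens with a barrier in electronic energy above the separated molecules at B3LYP-D3(BJ)/def2-SVP in the gas phase that comes to 9.9 kcal/mol. The single point with the change of basis set puts on record a barrier in electronic energy above the separated molecules at B3LYP-D3(BJ)/def2-TZVP//B3LYP-D3(BJ)/def2-SVP in the gas phase that comes to 12.1 kcal/mol. With the change of functional, the calculation finds a barrier in electronic energy above the separated molecules at PBE0-D3(BJ)/def2-SVP//B3LYP-D3(BJ)/def2-SVP in the gas phase that comes to 9.2 kcal/mol. The third single point comes out with a barrier in electronic energy above the separated molecules at M06-2X/6-311+G(d,p)//B3LYP-D3(BJ)/def2-SVP in the gas phase that comes to 14.1 kcal/mol. The fourth closes the series with a barrier in electronic energy above the separated molecules at ωB97M-V/def2-TZVP//B3LYP-D3(BJ)/def2-SVP in the gas phase that comes to 13.3 kcal/mol.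

That leaves the far end of the path, with the five-membered ring closed and the product relaxed on its own. The level of the optimisation has a reaction energy of -77.2 kcal/mol in electronic energy between the separate, relaxed molecules of the two sides at B3LYP-D3(BJ)/def2-SVP in the gas phase. The basis-set single point has a reaction energy of -74.8 kcal/mol in electronic energy between the separate, relaxed molecules of the two sides at B3LYP-D3(BJ)/def2-TZVP//B3LYP-D3(BJ)/def2-SVP in the gas phase. The single point with the other functional has a reaction energy of -87.8 kcal/mol in electronic energy between the separate, relaxed molecules of the two sides at PBE0-D3(BJ)/def2-SVP//B3LYP-D3(BJ)/def2-SVP in the gas phase. The third single point has a reaction energy of -76.7 kcal/mol in electronic energy between the separate, relaxed molecules of the two sides at M06-2X/6-311+G(d,p)//B3LYP-D3(BJ)/def2-SVP in the gas phase. The fourth has a reaction energy of -84.4 kcal/mol in electronic energy between the separate, relaxed molecules of the two sides at ωB97M-V/def2-TZVP//B3LYP-D3(BJ)/def2-SVP in the gas phase.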